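`[NH:6]=[CH2:7].[H]/N=C/[CH:4]([NH:1]N)[CH3:2]`

Six atoms make up the ring in which everything happens: N1, C4, C2, H2, C7 and N6. Four of them belong to `[H]/N=C/[CH:4]([NH:1]N)[CH3:2]`, where C4 carries the hydrazine nitrogen N1 on one side and the methyl carbon C2 on the other, and H2 is one of the hydrogens on C2. The remaining two, N6 and C7, are the whole heavy-atom skeleton of the small imine `[NH:6]=[CH2:7]`.

Reading the products against the starting materials tells what has to change. The bond N1-N6 forms, which lengthens the nitrogen chain by one atom. The bond C7-H2 forms, which turns the methylene end of the imine into a methyl group. On the other side, H2-C2 breaks and N1-C4 breaks, so the hydrazine unit leaves its carbon. C4-C2 rises to a double bond, and C7-N6 drops to a single bond. What comes out is the unsaturated imine `[H]/N=C/C=C` and the three-nitrogen chain `CNNN`.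

That leaves several open questions. Do the four bonds that are made and lost change as a group, or one by one? Where on the path does the transition state sit? How high is the climb?

Two conventions are needed for what comes next. For the energies, energies are given in electronic energy at B3LYP-D3(BJ)/def2-SVP in the gas phase, unless something else is named, and a barrier is counted from the complex of the two partners. For the bonds, the bond orders are of Wiberg's kind, in the IAO basis.

The place to look near the reactant end is the pair of nitrogens, N1 and N6, and next to it the hydrogen H2 on its methyl carbon. In the calculation, at 4% of the stretch of the path in which the bonds change the electronic energy at B3LYP-D3(BJ)/def2-SVP in the gas phase is 49.1 kcal/mol above the complex of the two partners, with C7-H2 at 2.19 Å (bond order 0.02), N1-N6 at 1.92 Å (0.24), H2-C2 at 1.09 Å (0.94), N1-C4 at 1.46 Å (0.98).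

What about the sequence of the two new bonds? Here along the path C7-H2 lags behind N1-N6. The same question can be put for the nitrogen-nitrogen bond and the bond from C4 to its nitrogen, and along the path N1-C4 lags behind N1-N6. For the hydrogen, which leaves one carbon and arrives at another, along the path H2-C2 and C7-H2 change together.

Where is the top of the hill? On the computed path the transition state lies at 51% of the stretch of the path in which the bonds change. Its height follows from the same path, which has a barrier in electronic energy above the complex of the two partners at B3LYP-D3(BJ)/def2-SVP in the gas phase that comes to 89.4 kcal/mol. A second energy on the same geometry yields a barrier in electronic energy above the complex of the two partners at ωB97M-V/def2-TZVP//B3LYP-D3(BJ)/def2-SVP in the gas phase that comes to 94.1 kcal/mol.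

Beyond the top, the thing to watch is the link between C4 and N1, and how H2 now stands toward its old carbon C2 and its new carbon C7. At the product end of the stretch the optimised path shows that at 100% of the stretch of the path in which the bonds change the electronic energy at B3LYP-D3(BJ)/def2-SVP in the gas phase is 44.7 kcal/mol above the complex of the two partners, with C7-H2 at 1.09 Å (bond order 0.93), N1-N6 at 1.43 Å (0.98), H2-C2 at 2.18 Å (0.02), N1-C4 at 2.13 Å (0.15).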